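In the step `C=[C:6](C)[C:2](=O)O.N/[CH:5]=[CH:7]\N>>C=[C:6](C)[CH:7](N)[CH:5](N)[C:2](=O)O`, C2-C5 and C6-C7 must form and C2-C6 must break: how high is the barrier of this step, and how far does that figure depend on the method of calculation?

Steps of two public data sets, computed anew, with the same pattern of forming, breaking and order-changing bonds between the same elements make up its class.

One reactant is methacrylic acid. Its carboxyl carbon, C2, bears a carbonyl oxygen and a hydroxyl group and is bonded to the alkene carbon C6. C6 also carries a methyl group and is joined by a double bond to a terminal methylene group. The other reactant is an ethene with one amino group and one hydrogen on each of its two carbons, C5 and C7. The two amino groups are drawn on the same side of the double bond between those carbons. Both molecules are drawn neutral.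

C2-C6 is the carbon-carbon single bond that links the carboxyl group to the alkene part of the acid, and it breaks. C2 forms its new bond to C5, and C6 forms its new bond to C7. C7-C5 drops to a single bond. That makes two bonds that form, one that breaks and one that loses its double-bond order. The reacting atoms C2, C5, C7 and C6 form a ring of four atoms at the saddle point. The methylene double bond at C6 and the carbon-oxygen bonds of the carboxyl group stay as drawn.

The product is one open chain that holds every atom of both reactants, with C5 and C7 now standing between C2 and C6. C5 bears the carboxyl group, an amino group and a hydrogen, and C7 bears C6, an amino group and a hydrogen.

Counted from the separated molecules: electronic energies, gas phase, geometries from B3LYP-D3(BJ)/def2-SVP throughout.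

The barrier of this step: 57.1 kcal/mol at M06-2X/def2-TZVP; 56.1 kcal/mol at ωB97M-V/def2-TZVP; the move, -1.0 kcal/mol.

Eight of ten of the 189 steps of its class computed alike show a move between -1.0 kcal/mol and +1.5 kcal/mol, with a median of +0.1 kcal/mol: this step lies at the lower edge of that span.

A small median move, +0.1 kcal/mol: what counts on a next step of this class computed alike is the allowance, 1.4 kcal/mol around the barrier at M06-2X/def2-TZVP with the median added: it held in eight of ten or more of these steps.

This step's own sum, 57.2 kcal/mol, misses its barrier at ωB97M-V/def2-TZVP by 1.1 kcal/mol: within the allowance; with nothing added the two barriers lie 1.0 kcal/mol apart; this step is one of the 189 steps counted.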